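Notes to self on the nitrone plus propyne cycloaddition, written so I can rebuild the path later without opening anything.

Start with what sits where. The three-atom partner is `C=C/[CH:4]=[N+:5](/C)[O-:9]`. C4 carries a vinyl group and one hydrogen, N5 carries a methyl group and the formal positive charge, and O9 carries the formal negative charge and has N5 as its single neighbour. The two-atom partner is `C[C:3]#[CH:2]`. C3 is the alkyne carbon with the methyl group, C2 is the terminal one with a hydrogen. The product is `C=C[C@@H:4]1[N:5](C)[O:9][C:3](C)=[CH:2]1`, a five-membered ring running C4, N5, O9, C3, C2 and back to C4. The vinyl group stays on C4, which is now a stereocentre with four different neighbours. The methyl group on C3 ends up next to the ring oxygen.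

Bond bookkeeping from the drawings. Two bonds form: C4-C2 closes on the carbon side and O9-C3 closes on the oxygen side. C4-N5 drops to a single bond. C2-C3 goes from the drawn triple bond to the ring double bond. N5-O9 is drawn single on both sides, and I leave it at that. At the saddle point the reacting atoms form a ring of five atoms.

Questions to carry along the path. Where in the stretch of bond changes does the transition state lie? Do the bonds change in one go or in separate stages? How high is the top, and how long are the two new contacts on the way?

Conventions, said once: bond orders are Wiberg bond orders in the IAO basis, and unless something else is named, an energy here is an electronic energy at B3LYP-D3(BJ)/def2-SVP in the gas phase, and a barrier is counted from the complex of the two partners.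

Now walk from the reactant end. The thing to look at near the start is how C2 stands to C4 and how C3 stands to O9, with the energy read alongside: 3% into the stretch of the path in which the bonds change, the electronic energy at B3LYP-D3(BJ)/def2-SVP in the gas phase stands at 9.0 kcal/mol above the complex of the two partners; C4-C2 is 2.62 Å long (bond order 0.06), O9-C3 is 2.46 Å long (0.06).

Next, the location of the top. In the calculation the transition state comes at 40% of the stretch of the path in which the bonds change. As a verdict on its character, judged by how far the bond changes have come, the transition state is early. On the question of stages, along the path the bonds change in one stage.

Then a point beyond the saddle, where the same two contacts are worth reading again with their bond orders: 51% into the stretch of the path in which the bonds change, the electronic energy at B3LYP-D3(BJ)/def2-SVP in the gas phase stands at 17.2 kcal/mol above the complex of the two partners; C4-C2 is 2.05 Å long (bond order 0.50), O9-C3 is 1.98 Å long (0.46).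

For each new bond there is also a marker of its own progress. On the carbon side, C4-C2 reaches half of its change at 51% of the stretch of the path in which the bonds change. On the oxygen side, O9-C3 reaches half of its change at 56% of that stretch.

That leaves the height of the top. The path's own level puts it at a barrier of 19.2 kcal/mol in electronic energy above the complex of the two partners at B3LYP-D3(BJ)/def2-SVP in the gas phase. A single-point energy on the same geometries yields a barrier of 20.7 kcal/mol in electronic energy above the complex of the two partners at ωB97M-V/def2-TZVP//B3LYP-D3(BJ)/def2-SVP in the gas phase.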